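Question: which bonds have to be made and broken in `Clc1ccc([C:9]#[N+:2][S-:1])cc1.C[Se][CH:5]=[CH2:6]>>C[Se][C@H:5]1[S:1][N:2]=[C:9](c2ccc(Cl)cc2)[CH2:6]1`, and what stands at the reacting atoms on each side?

As drawn, from left to right, this step is a 1,3-dipolar cycloaddition of a nitrile sulfide to an alkene.

Answer: C9-C6 and S1-C5 are the new bonds on the product side. No bond breaks outright. C6-C5 drops to a single bond, and C9-N2 is drawn triple on the left and double on the right.

Two separate molecules stand on the left. The nitrile sulfide is an open chain of C9, N2 and S1, with a formal plus charge on N2 and a formal minus charge on S1, and C9 bears a para-chlorophenyl group. Its partner is methyl vinyl selenide, in which C5 bears one hydrogen and the selenium atom with its methyl group, and C6 is a methylene end.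

One molecule stands on the right. It carries no formal charges and holds a new five-membered ring, in which sulfur and nitrogen are neighbours. C6 is now a ring methylene between C9 and C5. C5 is bonded to S1, C6, selenium and one hydrogen, four different partners, and the drawing gives this centre one definite configuration.

Reaction energies are differences between the separate, relaxed molecules of the two sides; the comparison is of electronic energies in the gas phase; one set of geometries, optimised at B3LYP-D3(BJ)/def2-SVP, serves both levels.

This step's reaction energy reads -36.1 kcal/mol at B3LYP/def2-SVP and -46.6 kcal/mol at B3LYP-D3(BJ)/def2-SVP, a shift of -10.5 kcal/mol.

For this class (792 counted steps), the median shift is -10.1 kcal/mol, with eight of ten between -11.9 kcal/mol and -8.1 kcal/mol; this step is among those counted and lies inside that span.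

Given a further step of the class, the estimate of the reaction energy at B3LYP-D3(BJ)/def2-SVP is the value at B3LYP/def2-SVP less 10.1 kcal/mol, usually to within 2.0 kcal/mol (how far that span reaches from its median); the margin is on the shift between the two levels alone, not on how accurate either level is.

Worked on this step, -36.1 kcal/mol less 10.1 kcal/mol makes -46.2 kcal/mol, against -46.6 kcal/mol at B3LYP-D3(BJ)/def2-SVP; the difference, 0.4 kcal/mol, is inside the margin.

How often such an estimate holds was counted on some computed cases of the class; for further cases it may hold less often.

This step's reaction energy is better taken from ωB97M-V/def2-TZVP, which on the same geometries gives -53.8 kcal/mol.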